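The groups on and next to the reacting atoms can be read off the drawing: `O=c1o[cH:6][cH:7][cH:4][cH:1]1.C/[CH:9]=[CH:2]/C=O>>C[C@H:9]1[C@H:6]2OC(=O)[C@H:1]([CH:4]=[CH:7]2)[C@@H:2]1C=O`.

As drawn, from left to right, this step is a Diels-Alder reaction of a 2-pyrone with an alkene.

What is the molecule with the ring? The pyrone is a six-membered ring of five carbons and one oxygen, with a carbonyl group on one of the carbons beside that oxygen. C6 is bonded to the ring oxygen and C1 to the carbonyl carbon, and C7 and C4 link these two atoms along the other side of the ring.

What is its partner? The alkene is crotonaldehyde, drawn trans, with a methyl group on C9 and a formyl group on C2.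

What stands on the product side? One molecule, a bridged bicyclic lactone. Its carbocycle has six members, and the lactone's oxygen and carbonyl carbon form a bridge across that carbocycle.

Which bonds are new? Two bonds form and none breaks. C1-C2 forms between the carbon beside the carbonyl carbon and the carbon that bears the formyl group. C6-C9 forms between the carbon that bears the ring oxygen and the carbon that bears the methyl group.

Which bonds change their drawn order? C2-C9 drops to a single bond. C1-C4 drops to a single bond, and C7-C6 drops to a single bond. C4-C7 rises to a double bond.

The energies are electronic, in the gas phase; by reaction energy is meant the difference between the separate, relaxed molecules of the two sides; both levels are run on one set of geometries, from B3LYP-D3(BJ)/def2-SVP.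

This step's reaction energy is -11.4 kcal/mol at B3LYP/def2-SVP and -21.2 kcal/mol at B3LYP-D3(BJ)/def2-SVP; the shift is -9.8 kcal/mol.

Over 317 counted steps of this class, the same change of level shifts the reaction energy by -10.4 kcal/mol in the median, by -12.2 kcal/mol to -8.8 kcal/mol in eight of ten; this step, one of those counted, lies inside that span.

For a further step in this class, the class's rule gives that step's reaction energy at B3LYP-D3(BJ)/def2-SVP as the one at B3LYP/def2-SVP less 10.4 kcal/mol, with a margin of 1.8 kcal/mol, that span's farthest reach from its median; the margin tells how well the one level can stand in for the other in this class, not how accurate either is.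

Worked on this step, -11.4 kcal/mol less 10.4 kcal/mol makes -21.8 kcal/mol; the calculation at B3LYP-D3(BJ)/def2-SVP has -21.2 kcal/mol; the two values lie 0.6 kcal/mol apart, inside the margin.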